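How does this step run, `CO[C:4]1=[CH:3][CH2:1][CH2:9][CH:7]=[C:6]1C.O=C1OC(=O)[CH:2]=[CH:12]1>>CO[c:4]1[cH:3][cH:1][cH:9][cH:7][c:6]1C.O=C1OC(=O)[CH2:2][CH2:12]1`, and how high is its barrier?

Start with the groups on and beside the reacting atoms of `CO[C:4]1=[CH:3][CH2:1][CH2:9][CH:7]=[C:6]1C`. Its six-membered carbon ring holds two methylene carbons, C1 and C9, bonded to each other; C1 carries H1 and C9 carries H9, each beside a second hydrogen. Next to C1 stands C3, which is double-bonded to C4, and C4 bears a methoxy group. Next to C9 stands C7, which is double-bonded to C6, and C6 bears a methyl group. A single bond joins C4 to C6. The other molecule, `O=C1[CH:12]=[CH:2]C(=O)O1`, is a five-membered cyclic anhydride: a ring oxygen links two carbonyl carbons, and these are attached to C2 and C12, the two carbons of the ring's double bond. Each of C2 and C12 bears one hydrogen.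

As drawn, from left to right, this step is a transfer of two hydrogens from a dihydroarene to an alkene, drawn as one step.

H1-C1 breaks and H1-C12 forms. C9-H9 breaks and H9-C2 forms. In the same step, C12-C2 drops to a single bond. In the other ring, C1-C9, C1-C3, C9-C7 and C4-C6 gain double-bond character, while C4-C3 and C7-C6, drawn double in the reactant, become bonds of a benzene ring. That benzene ring is what is new in `CO[c:4]1[cH:3][cH:1][cH:9][cH:7][c:6]1C`, where C1 and C9 each bear one hydrogen. In `O=C1[CH2:12][CH2:2]C(=O)O1`, C2 and C12 are new methylene carbons, with the former H9 on C2 and the former H1 on C12.

Harmonic frequencies, geometries and energies all come from B3LYP-D3(BJ)/def2-SVP; ideal gases, 1 atm each, 298.15 K; both barriers are heights above the separated molecules; throughout this class two molecules meet at the saddle point. To the electronic barrier are added the changes in zero-point energy and thermal enthalpy and the entropy term, which is minus the temperature times the change in entropy. This step has an electronic barrier of 13.0 kcal/mol; in free energy it stands at 22.4 kcal/mol: a correction of +9.4 kcal/mol. Two molecules become one unit at the saddle point, so free motion turns into vibration: the entropy term alone comes to +12.6 kcal/mol. 50 of this class's steps give a median correction of +8.7 kcal/mol; their middle four fifths span +8.4 kcal/mol to +9.8 kcal/mol; the step told here lies inside that range. Expect a further step's barrier in free energy to be its electronic barrier plus 8.7 kcal/mol, with a margin of 1.1 kcal/mol, as in at least four of five counted steps of the class. The rule's answer for this step is 21.7 kcal/mol, the calculated barrier 22.4 kcal/mol; they part by 0.7 kcal/mol: inside the margin. B3LYP-D3(BJ)/def2-SVP puts this step's electronic barrier too low: on the same geometries ωB97M-V/def2-TZVP gives 26.5 kcal/mol.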